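Which groups sit on or next to the reacting atoms? The drawing holds the answer: `O=c1o[cH:3][c:9](C(F)(F)F)[cH:6][cH:8]1.C[C:7]#[C:2]C>>C[C:7]1=[C:2](C)[C@@H:3]2OC(=O)[C@H:8]1[CH:6]=[C:9]2C(F)(F)F`.

As drawn, from left to right, this step is a Diels-Alder reaction of a 2-pyrone with an alkyne.

What are the two molecules? The pyrone `O=c1ccc(C(F)(F)F)co1` is a six-membered ring of five carbons and one oxygen, with a carbonyl group on the ring carbon beside that oxygen. The alkyne `C[C:7]#[C:2]C` is a chain of four carbons, with its triple bond in the middle, between C7 and C2.

What sits at the reacting atoms? C3 bears a hydrogen and is bonded to the ring oxygen. C8 bears a hydrogen and is bonded to the carbonyl carbon. C9, beside C3, bears the trifluoromethyl group, while C6, beside C8, bears a hydrogen. C7 and C2 each bear one methyl group.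

Which bonds are new? Two bonds form, each between a ring carbon and an alkyne carbon: C8-C7 forms, and C3-C2 forms.

Which bonds change their order? Drawn with alternating bonds, the pyrone has double bonds at C9-C3 and C8-C6, with the single bond C6-C9 between them. C9-C3 drops to a single bond, and so does C8-C6. C6-C9 rises to a double bond. C7-C2 drops from a triple bond to a double bond. The chain from C3 through the ring oxygen and the carbonyl carbon to C8 keeps all its bonds.

What is new in the product? In `C[C:7]1=[C:2](C)[C@@H:3]2OC(=O)[C@H:8]1[CH:6]=[C:9]2C(F)(F)F`, a new six-membered carbon ring runs through C3, C2, C7, C8, C6 and C9. The ring oxygen and the carbonyl carbon now form a two-atom ester bridge between C3 and C8, and each of these two bridgehead carbons keeps its hydrogen.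

Both barriers count from the separated molecules, at B3LYP-D3(BJ)/def2-SVP in the gas phase, with geometries and harmonic frequencies of that level; in this class two molecules meet at the saddle point. Added here is the change in zero-point energy, the energy that a molecule's vibrations keep even at absolute zero. A correction of +1.3 kcal/mol leads from 18.6 kcal/mol in electronic energy to 19.9 kcal/mol with zero-point energy. Four in five of 157 counted reactions of the class show a correction from +0.5 kcal/mol to +1.0 kcal/mol, median +0.7 kcal/mol. What to try on a further reaction of the class: add 0.7 kcal/mol, allow a margin of 0.3 kcal/mol; at least four cases in five stayed inside that. Here: 19.3 kcal/mol by the sum, 19.9 kcal/mol by the calculation: 0.6 kcal/mol apart, outside the margin.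

How often such an estimate holds was counted on some computed cases of the class; for further cases it may hold less often.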